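Let us start from the bonds that change, read off the drawing: `F[c:3]1[cH:8][cH:9][c:1]([O:13][CH2:11][CH:10]=[CH2:6])[cH:12][cH:7]1>>F[C:3]1=[CH:8][C@@H:9]([CH2:6][CH:10]=[CH2:11])[C:1](=[O:13])[CH:12]=[CH:7]1`. On the left we have an allyl aryl ether with a fluorine on the ring opposite the oxygen; on the right a cyclohexadienone that carries the allyl group on the ring carbon next to the carbonyl group. C9-C6 forms and O13-C11 breaks. Six of the labelled atoms make up the ring at the transition state, which is a chair.

In the order reactant end of the path, transition state, product end, the bonds that change have these Wiberg orders (IAO basis, at B3LYP-D3(BJ)/def2-SVP): C9-C6 0.00, 0.37, 0.94; O13-C11 0.95, 0.28, 0.01; C1-O13 1.06, 1.46, 1.80; C11-C10 1.02, 1.52, 1.96; C9-C1 1.35, 1.17, 0.96; C10-C6 1.97, 1.42, 1.04; C9-C8 1.46, 1.26, 1.02; C1-C12 1.38, 1.18, 1.07; C8-C3 1.37, 1.53, 1.74; C7-C12 1.42, 1.60, 1.75.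

O13-C11 is the link from the ether oxygen to its methylene carbon, and C9-C6 joins the ring carbon next to the oxygen-bearing carbon to the terminal methylene end of the allyl group; in the calculation, at the transition state O13-C11, which breaks, has gone through 70% of its change in bond order, the most among the bonds that form or break, and C9-C6, which forms, through 39%, the least. The synchronicity at the transition state is 0.72: it is counted only over the bonds that form or break (C9-C6 and O13-C11), not over those that only change their order, and 1 would mean that all of them have gone through the same share of their change in bond order.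

Atom by atom, the IAO charge, at B3LYP-D3(BJ)/def2-SVP, in e at the reactant end of the path, the transition state, the product end: C9 -0.16, -0.15, -0.15; C1 0.19, 0.26, 0.35; O13 -0.33, -0.44, -0.41; C11 -0.04, -0.15, -0.28; C10 -0.14, -0.16, -0.11; C6 -0.29, -0.21, -0.22; C8 -0.17, -0.19, -0.17; C3 0.27, 0.28, 0.27; C7 -0.17, -0.17, -0.13; C12 -0.19, -0.17, -0.18.

C11 is the methylene carbon that the ether oxygen holds in the drawing on the left, and it ends as the terminal alkene carbon of the allyl group on the right. O13 is the ether oxygen itself, the carbonyl oxygen of the dienone at the other end. For these atoms we find that the two largest shifts toward negative charge among the labelled atoms on the way to the transition state are C11's and O13's: 0.11 e and 0.11 e. By the transition state about half of the shift in charge on the labelled atoms has taken place. Reactant end of the path, transition state, product end: in that order, the sum of the Wiberg orders of the changing bonds that end at one atom: C11 (O13-C11 and C11-C10): 1.97, 1.80, 1.97, the transition state's the lowest of the three; O13 (O13-C11 and C1-O13): 2.01, 1.74, 1.81, the transition state's neither the lowest nor the highest of the three by as much as 0.10.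

For the passage of the allyl group from O13 to C9 the computed climb comes out as a 40.4 kcal/mol barrier in electronic energy above the reactant at its lowest located minimum at ωB97M-V/def2-TZVP//B3LYP-D3(BJ)/def2-SVP in the gas phase.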